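Study notes on what "the barrier" means for one step. Start from the drawing: `C[c:4]1oc(=O)[cH:9][cH:8][cH:1]1.CC(=O)[C:6]#[CH:3]>>CC(=O)[C:6]1=[CH:3][C@@H:9]2C(=O)O[C@@:4]1(C)[CH:1]=[CH:8]2`. On the ring, C4 carries the methyl group and is bonded to the ring oxygen, while C9 sits next to the ring carbonyl carbon. C8 and C1 carry only hydrogen. On the alkyne, C6 carries the acetyl group and C3 carries only hydrogen.

The step drawn here, read from left to right, is a Diels-Alder reaction of a 2-pyrone with an alkyne.

Two bonds form, C9-C3 and C4-C6. C8-C1 rises to a double bond. C9-C8 and C1-C4 drop to single bonds. C3-C6 is drawn triple on the left and double on the right. The ring oxygen and the ring carbonyl carbon stay in the product, bridging C9 and C4.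

How high is the barrier of this step? And how much does that number move on the very same saddle point when the kind of energy or the level changes?

What follows is electronic energy at ωB97M-V/def2-TZVP on geometries from B3LYP-D3(BJ)/def2-SVP in the gas phase wherever nothing else is named, with each barrier counted from the separated molecules. On that footing the step has a barrier of 19.4 kcal/mol in electronic energy above the separated molecules at ωB97M-V/def2-TZVP//B3LYP-D3(BJ)/def2-SVP in the gas phase.

Now go one kind of energy at a time. Zero-point energy comes first, and the step then has a barrier of 20.3 kcal/mol in electronic energy with zero-point energy above the separated molecules at ωB97M-V/def2-TZVP//B3LYP-D3(BJ)/def2-SVP in the gas phase. Enthalpy is next, with a barrier of 19.7 kcal/mol in enthalpy above the separated molecules at ωB97M-V/def2-TZVP//B3LYP-D3(BJ)/def2-SVP in the gas phase. The free energy of activation is the difference in free energy between the saddle point and the reactants, the quantity that enters the rate constant. The harmonic treatment of all modes gives a barrier of 33.4 kcal/mol in free energy (harmonic, 1 atm) above the separated molecules at ωB97M-V/def2-TZVP//B3LYP-D3(BJ)/def2-SVP in the gas phase. Treating the low modes differently, the step shows a barrier of 34.0 kcal/mol in free energy (low modes after Grimme, 1 atm) above the separated molecules at ωB97M-V/def2-TZVP//B3LYP-D3(BJ)/def2-SVP in the gas phase. The standard state is the last thing to swap. On the harmonic number the swap leaves a barrier of 31.5 kcal/mol in free energy (harmonic, 1 M) above the separated molecules at ωB97M-V/def2-TZVP//B3LYP-D3(BJ)/def2-SVP in the gas phase. The same swap on the low-mode number leaves a barrier of 32.1 kcal/mol in free energy (low modes after Grimme, 1 M) above the separated molecules at ωB97M-V/def2-TZVP//B3LYP-D3(BJ)/def2-SVP in the gas phase.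

Now hold the geometries fixed and vary only the level. Side by side, the barrier in electronic energy above the separated molecules in the gas phase, always with the saddle point and the minima on both sides as optimised at B3LYP-D3(BJ)/def2-SVP, comes to 14.4 kcal/mol at B3LYP-D3(BJ)/def2-SVP, 16.7 kcal/mol at M06-2X/6-31G(d), 19.8 kcal/mol at ωB97X-D/6-311+G(d,p), 21.3 kcal/mol at ωB97X-D/def2-TZVP and 19.4 kcal/mol at ωB97M-V/def2-TZVP. Shift by shift, in electronic energy in the gas phase, the change from B3LYP-D3(BJ)/def2-SVP to M06-2X/6-31G(d)//B3LYP-D3(BJ)/def2-SVP raises the barrier, counted from the separated molecules, by 2.3 kcal/mol. Next in line, in electronic energy in the gas phase, the change from B3LYP-D3(BJ)/def2-SVP to ωB97X-D/6-311+G(d,p)//B3LYP-D3(BJ)/def2-SVP raises the barrier, counted from the separated molecules, by 5.4 kcal/mol. At the end of that run, in electronic energy in the gas phase, the change from B3LYP-D3(BJ)/def2-SVP to ωB97X-D/def2-TZVP//B3LYP-D3(BJ)/def2-SVP raises the barrier, counted from the separated molecules, by 6.9 kcal/mol.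

Where does the step lead? The step has a reaction energy in electronic energy between the minima at the two ends of the path at ωB97M-V/def2-TZVP//B3LYP-D3(BJ)/def2-SVP in the gas phase that comes to -33.0 kcal/mol. It also shows a reaction energy in electronic energy between the minima at the two ends of the path at B3LYP-D3(BJ)/def2-SVP in the gas phase that comes to -28.0 kcal/mol.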